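`N#C[C:1]1=[C:4](C2OCCO2)[C@@H:9]2O[C@H:8]1[CH:5]=[CH:6]2`

Bonds C9-C6 and C8-C5 are the ones at stake in `N#C[C:1]1=[C:4](C2OCCO2)[C@@H:9]2O[C@H:8]1[CH:5]=[CH:6]2>>N#C[c:1]1[c:4](C2OCCO2)[cH:9]o[cH:8]1.[CH:6]#[CH:5]`.

As drawn, from left to right, this step is a retro-Diels-Alder loss of an alkyne from a 7-oxanorbornadiene to a furan.

What happens to these two bonds? Both break. No new bond joins two atoms that stand apart in the reactant.

How are the atoms linked in the reactant? C9 and C8 are the bridgeheads of the bicycle, and each carries one hydrogen. The bridging oxygen links them directly. One carbon bridge runs from C8 through C1 and C4 to C9, with a double bond C1-C4. The other runs from C8 through C5 and C6 to C9, with a double bond C5-C6.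

What sits on these atoms? C1 bears the cyano group and C4 a dioxolanyl group. That group is a saturated five-membered ring with two oxygens, joined through the carbon between them. C5 and C6 each carry one hydrogen.

What are the two products? C1, C4, C9, C8 and the oxygen make up the furan ring. In its Kekulé drawing, C1-C8 and C9-C4 rise to double bonds, and C4-C1 drops to a single bond. C5 and C6 make up ethyne, where C5-C6 is drawn triple.

Each reaction energy is taken between the separate, relaxed molecules of the two sides; the energies are electronic, in the gas phase; the geometries come from B3LYP-D3(BJ)/def2-SVP and stay the same at both levels.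

From B3LYP/def2-SVP to B3LYP-D3(BJ)/def2-SVP this step's reaction energy goes from 10.3 kcal/mol to 17.1 kcal/mol; the shift is +6.8 kcal/mol.

For this class (242 counted steps), the shift has a median of +7.0 kcal/mol, eight of ten from +5.5 kcal/mol to +10.2 kcal/mol; this step is among those counted and lies inside that span.

As to a further step of the class, add 7.0 kcal/mol to its reaction energy at B3LYP/def2-SVP to estimate the one at B3LYP-D3(BJ)/def2-SVP, give or take 3.2 kcal/mol, that span's farthest reach from its median; the margin tells how well the one level can stand in for the other in this class, not how accurate either is.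

Applied to this step, the rule turns 10.3 kcal/mol into 17.3 kcal/mol (plus 7.0 kcal/mol); at B3LYP-D3(BJ)/def2-SVP the calculation gives 17.1 kcal/mol; the difference, 0.2 kcal/mol, is inside the margin.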